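Start with the groups on the reacting atoms in `C[C:5](=[CH2:9])/[CH:3]=[CH:1]/Cl.N#C[C:6]#[CH:2]>>C[C:5]1=[CH:3][C@H:1](Cl)[CH:2]=[C:6](C#N)[CH2:9]1`. As drawn, from left to right, this step is a Diels-Alder reaction with an alkyne as the dienophile. Which molecule plays which part? The diene is `[CH2:9]=[C:5](C)/[CH:3]=[CH:1]/Cl`, a chain of four carbons running C9, C5, C3, C1, with double bonds between C9 and C5 and between C3 and C1, and a single bond between C5 and C3. What do its two ends carry? C9 is a bare methylene end with two hydrogens, and C1 carries one hydrogen and a chlorine atom, drawn trans to C5 across the double bond. The methyl group stands on C5, the inner atom next to C9, and C3 carries one hydrogen. The alkyne is `[CH:2]#[C:6]C#N`. Its triple bond lies between C6 and C2; C2 carries one hydrogen, and C6 carries the cyano group.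

Which ends meet? Two bonds form. The new bond C9-C6 joins the methylene end to the carbon with the cyano group. The new bond C1-C2 joins the carbon with the chlorine to the alkyne carbon with the hydrogen. At the saddle point the reacting atoms form a ring of six atoms. C9-C5 drops to a single bond, and C3-C1 drops to a single bond. C5-C3 rises to a double bond, and the triple bond C6-C2 drops to a double bond.

What is new in the product, `C[C:5]1=[CH:3][C@H:1](Cl)[CH:2]=[C:6](C#N)[CH2:9]1`? It has a six-membered carbon ring, in which C1 is a stereocentre bearing the chlorine and one hydrogen, and C9 is a ring methylene. Electronic energies in the gas phase, barriers from the separated molecules; both levels on geometries from B3LYP-D3(BJ)/def2-SVP. This step's barrier reads 19.8 kcal/mol at M06-2X/def2-TZVP and 19.9 kcal/mol at ωB97M-V/def2-TZVP, a move by +0.1 kcal/mol. The 78 steps of its class computed alike show +0.1 kcal/mol in the median for that change, eight of ten between -0.5 kcal/mol and +0.7 kcal/mol: this step lies inside that span. A small median move, +0.1 kcal/mol: what counts on a next step of this class computed alike is the allowance, 0.6 kcal/mol around the barrier at M06-2X/def2-TZVP with the median added: it held in eight of ten or more of these steps. For this step too the sum came within the allowance: 19.9 kcal/mol, 0.0 kcal/mol from its barrier at ωB97M-V/def2-TZVP; with nothing added the two barriers lie 0.1 kcal/mol apart; this step is one of the 78 steps counted.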